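As drawn, `N#CC[N:7]=[N+:5]=[N-:8].CC/[CH:3]=[CH:1]\C>>CC[C@@H:3]1[N:7](CC#N)[N:5]=[N:8][C@@H:1]1C`, the reaction has a cyanomethyl group on N7 of the azide, an ethyl group on C3 of the alkene and a methyl group on C1 of the alkene. The step drawn here, read from left to right, is a 1,3-dipolar cycloaddition of an azide to an alkene.

The azide is azidoacetonitrile, a chain of three nitrogens, N7, N5 and N8. N7 is joined to the methylene carbon of the cyanomethyl group, and the cyano group stands one carbon away from N7, outside the bond changes. N5, in the middle of the chain, bears the formal positive charge. N8, at the open end, bears the formal negative charge and carries no substituent. The alkene is an open chain of five carbons with its double bond between C3 and C1, and its two alkyl groups are drawn cis. C3 and C1 each bear one hydrogen and one alkyl group.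

The two ends of the nitrogen chain bond to the two alkene carbons: N7 to C3 and N8 to C1. Two bonds form, N7-C3 and N8-C1, and neither reactant loses an atom. N7-N5 drops to a single bond, and C3-C1 drops to a single bond. N5-N8 is drawn as a double bond on both sides of the arrow.

The product is a five-membered ring of three nitrogens and two carbons, with no formal charges. N7 now bears the cyanomethyl group and two ring bonds. C3 now bears ethyl, hydrogen and N7, C1 bears methyl, hydrogen and N8, and both carbons are stereocentres.

Both barriers count from the separated molecules, at B3LYP-D3(BJ)/def2-SVP in the gas phase, with geometries and harmonic frequencies of that level; in this class two molecules meet at the saddle point. Zero-point energy is what a molecule's vibrations keep at absolute zero; a barrier takes in its change from starting point to saddle point. The barrier goes from 11.3 kcal/mol in electronic energy to 12.5 kcal/mol with zero-point energy: by +1.2 kcal/mol. Four in five of 470 counted reactions of the class show a correction from +0.9 kcal/mol to +1.4 kcal/mol, median +1.1 kcal/mol. What to try on a further reaction of the class: add 1.1 kcal/mol, allow a margin of 0.3 kcal/mol; at least four cases in five stayed inside that. This reaction's own sum, 12.4 kcal/mol, misses the computed 12.5 kcal/mol by 0.1 kcal/mol: inside the margin.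

How often such an estimate holds was counted on some computed cases of the class; for further cases it may hold less often.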